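`O=C1CC[N+:4](=[CH2:5])[N-:7]1.CN(C)C(=O)[CH:1]=[CH2:2]>>CN(C)C(=O)[C@@H:1]1[CH2:5][N:4]2CCC(=O)[N:7]2[CH2:2]1`

`O=C1CC[N+:4](=[CH2:5])[N-:7]1.COC(OC)[CH:1]=[CH2:2]>>COC(OC)[C@H:1]1[CH2:5][N:4]2CCC(=O)[N:7]2[CH2:2]1`

Each of the two reactions drawn here, read from left to right, is a 1,3-dipolar cycloaddition of an azomethine imine to an alkene.

Same in both: the dipole, a five-membered ring of two nitrogens, two methylene carbons and one carbonyl carbon, with an exocyclic methylene on one of the nitrogens. In it N4 carries the plus charge and the double bond to the methylene carbon C5. N7, bonded to N4 and to the ring carbonyl carbon, carries the minus charge. C5 and N7 are the ends of the dipole, N4 its middle atom. The partner is a terminal alkene with the double bond C1-C2: C2 is the bare methylene end, C1 bears the substituent.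

In both reactions two bonds form, C5-C1 and N7-C2. C5-N4 drops to a single bond, and so does C1-C2. The formal charges on N4 and N7 are gone in the product.

The one group that is changed sits on C1, an atom that gains a bond. In the dimethylcarbamoyl member it is a dimethylamide group, attached through its carbonyl carbon. In the dimethoxymethyl member it is a carbon bearing one hydrogen and two methoxy groups.

Each product is a neutral bicycle: two five-membered rings sharing a nitrogen-nitrogen bond, with the member's group on the new ring.

Two barriers that lie 1.0 kcal/mol or less apart count as too close to call; for either member a barrier is the height above the separated molecules; the kind of energy and the medium stay the same throughout: electronic energy, in the gas phase; the geometries come from B3LYP-D3(BJ)/def2-SVP for both levels.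

At M06-2X/def2-TZVP the calculation gives 3.8 kcal/mol for the dimethylcarbamoyl member and 10.0 kcal/mol for the dimethoxymethyl member, a gap of 6.2 kcal/mol with the dimethylcarbamoyl member as the lower.

The dimethylcarbamoyl member's barrier stands at 2.8 kcal/mol and the dimethoxymethyl member's at 8.7 kcal/mol at ωB97M-V/def2-TZVP; between the two lies a gap of 5.9 kcal/mol, the dimethylcarbamoyl member being the lower.

The change from M06-2X/def2-TZVP to ωB97M-V/def2-TZVP moves the dimethylcarbamoyl member's barrier by -1.0 kcal/mol and the dimethoxymethyl member's by -1.3 kcal/mol; taken as the dimethoxymethyl member's barrier less the dimethylcarbamoyl member's, the gap is +6.2 kcal/mol at M06-2X/def2-TZVP and +5.9 kcal/mol at ωB97M-V/def2-TZVP, a move of 0.3 kcal/mol.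

Across 242 counted pairs of 267 reactions in this class, the same change of level moves a barrier by 0.7 kcal/mol in the median and a pair's gap by 0.2 kcal/mol, sizes without sign; eight of ten gaps move by 0.4 kcal/mol or less; taken over the 189 pairs whose gap is called at M06-2X/def2-TZVP: the same order at ωB97M-V/def2-TZVP in 182, the other order in none, too close to call in 7; this pair is among those counted.

If a further pair of this class is in question, the gap at ωB97M-V/def2-TZVP is usually found within 0.4 kcal/mol of the gap at M06-2X/def2-TZVP; the barriers themselves move at least twice as far: 0.7 kcal/mol in the median against 0.2 kcal/mol; none of these numbers says how accurate either level is.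

This pair's gap moves by 0.3 kcal/mol, within the allowance of 0.4 kcal/mol; the dimethylcarbamoyl member has the lower barrier at M06-2X/def2-TZVP and at ωB97M-V/def2-TZVP alike: the order holds.

How often such an estimate holds was counted on some computed cases of the class; for further cases it may hold less often.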